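We start with the rings. An imidazole ring with a methyl group on one nitrogen hangs from a single stereogenic carbon. That carbon also holds an ether oxygen, which leads through a methylene group to a benzene ring with a cyano group para to it. The same carbon holds a second benzene ring, which carries its own cyano group, and this ring is joined by a single bond to a third benzene ring with a hydroxymethyl group at its ortho position. On the board we have `c1ncn(c1[C@H](c1[cH:11][c:3]([c:2]([C:9]#N)cc1)-[c:5]1[c:7](ccc[cH:10]1)[CH2:1]O)OCc1ccc(cc1)C#N)C`. The energies and structures come from a neural network potential, OrbMol v2. We fix our eyes on C3-C5, the single bond between the second and third benzene rings. The step is a biaryl-type turn through the plane. Next to the axis, C11 bears a hydrogen, C2 bears a cyano group, C10 bears a hydrogen and C7 bears a methylene carbon.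

Now we put our questions on the board. Which atoms meet as the rings pass through the plane? How flat do the rings get at the top? Which pairs of atoms come nearest on each edge? What does the hydroxymethyl arm do meanwhile? How much energy does the passage cost?

In the flat form C2 lines up with C10, and C11 with C7. A second flat form, C2 beside C7, was left out. In the form it leaves the angle between the two ring planes is about 60°, at the transition state 2°, in the form it reaches about 55°. In the form it leaves C3-C5 is 1.49 Å, at the saddle point 1.51 Å, in the form it reaches 1.49 Å. The angle C3-C5-C7 moves from 122° in the form it leaves to 126° at the saddle and to 122° in the form it reaches. On the edge where C2 faces C10, the closest contact at the transition state is C9···H10 at 2.04 Å. Where C11 passes C7, the nearest approach is H11···H1 at 1.79 Å. A turn about C7-C1 comes with the motion. The potential approximates ωB97M-V in def2-TZVPD. With the shape drawn, we turn to the energies. Barriers start from the first minimum, as gas-phase electronic energy, except where stated. We write down a 13.3 kcal/mol barrier in electronic energy. The barrier rests on a single initial conformer. Beside it we place 15.0 kcal/mol as the free energy of activation at 298 K (Grimme's treatment of low modes). The end lies 1.9 kcal/mol above the start in electronic energy. We also read off a barrier of 11.4 kcal/mol in electronic energy for the way back. In free energy at 298 K the end lies at 1.7 kcal/mol against the start.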